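The first thought of a forecaster looking at `C=C[N:1]=[N+:9]=[N-:6].C[C:4](C)=[CH:7]C1OCCO1>>C=C[N:1]1[N:9]=[N:6][C@H:7](C2OCCO2)[C:4]1(C)C` would be of an azide group adding across a carbon-carbon double bond to close a five-membered ring. The step drawn here, read from left to right, is a 1,3-dipolar cycloaddition of an azide to an alkene. Partner A is `C=C[N:1]=[N+:9]=[N-:6]`, which bears N1, N6 and N9, and partner B is `C[C:4](C)=[CH:7]C1OCCO1`, which bears C4 and C7. In the drawing, N1 carries the vinyl group and N6 stands at the free end of the three-nitrogen chain. On the other side, C4 bears two methyl groups, while C7 bears one hydrogen and the dioxolane ring. Two bonds form, N1-C4 and N6-C7, and the new ring holds N1, N9, N6, C7 and C4.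

From these structures one would expect no powerful electronic help for the addition. The forecaster reasoned that the acetal group should be neither a strong acceptor nor a strong donor. The forecaster argued that the two methyl groups on C4 should push the barrier upward at N1-C4. For the lengths the forecaster mistook N6 for the more nucleophilic end of the dipole, which in an azide is the substituted nitrogen. It reasoned that C7 should be the less hindered carbon with only a hydrogen and the acetal on it. The forecaster expected that pair to draw close at the saddle point. It expected N1-C4 to stay long with the substituted N1 meeting C4 and its two methyl groups. The forecaster reasoned that both new bonds should still be beyond their final lengths at the saddle point, while the pi systems should already be perturbed. It concluded that the transition state would be central.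

Turning to the calculation, the energy of the whole step comes up first. Along the computed route from partners to ring, the path has a single stage. Unless something else is named, an energy here is an electronic energy at ωB97M-V/def2-TZVP on geometries from B3LYP-D3(BJ)/def2-SVP in the gas phase and a barrier is counted from the separated molecules. The step as a whole comes out with a reaction energy of -34.0 kcal/mol between the separate, relaxed molecules of the two sides, in electronic energy at ωB97M-V/def2-TZVP//B3LYP-D3(BJ)/def2-SVP in the gas phase. The climb can be taken apart at the saddle point. Both partners are distorted on the way there. The 20.9 kcal/mol of electronic energy to distort partner A, the 8.2 kcal/mol of electronic energy to distort partner B and the electronic interaction energy of -17.7 kcal/mol between them add up to the barrier of 11.4 kcal/mol in electronic energy above the separated molecules at B3LYP-D3(BJ)/def2-SVP in the gas phase. For the climb the calculation settles on a barrier that comes to 18.3 kcal/mol above the separated molecules, in electronic energy at ωB97M-V/def2-TZVP//B3LYP-D3(BJ)/def2-SVP in the gas phase. The blind forecast of 22.0 kcal/mol for the barrier in electronic energy above the separated molecules at ωB97M-V/def2-TZVP//B3LYP-D3(BJ)/def2-SVP in the gas phase proved 3.7 kcal/mol too high.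

The geometry comes next, starting from the product. The closed ring has N1-C4 measuring 1.48 Å at the product end of the path and N6-C7 measuring 1.48 Å. Back at the saddle point, the optimised structure has N1-C4 measuring 2.22 Å at the transition state. The forecast of 2.40 Å for N1-C4 proved 0.18 Å too long. The other new bond shows N6-C7 measuring 2.14 Å. The forecast of 2.15 Å for N6-C7 proved 0.01 Å too long, which counts as a hit.

What remains is how far the bonds have changed. By bond order is meant the Wiberg bond order in the IAO basis, by charge the IAO charge, at B3LYP-D3(BJ)/def2-SVP. At the saddle point the two new bonds stand with N1-C4 with a bond order of 0.27 at the transition state and N6-C7 with a bond order of 0.35. Inside the partners the computed structure has N1-N9 with a bond order of 1.38, C4-C7 with a bond order of 1.49 and N9-N6 with a bond order of 2.10. N1-C4 has covered 29% of the way to its product bond order, and N6-C7 has covered 36% of the way to its product bond order. On average the two forming bonds stand at 32% of their change in bond order. On the look of the transition state, the blind forecast that the transition state would be central does not hold: the saddle point is early.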